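`C/[C:5](N)=[CH:7]\[C:3](=O)[CH2:9]C`

In this reaction one bond forms, C9-C5, and one bond breaks, C9-C3; which other reactions change the same bonds, and what can their numbers say about this one before its own saddle point is located? The reactant `C/[C:5](N)=[CH:7]\[C:3](=O)[CH2:9]C` carries the methylene carbon C9 of an ethyl group on the carbonyl carbon C3. C3 is joined through C7 to C5, and C5 bears a methyl group and an amino group. In the product `C[C:5](N)([CH:7]=[C:3]=O)[CH2:9]C` the ethyl group stands on C5, which now has four single bonds, while C7, C3 and the oxygen make up a ketene unit. As drawn, C5-C7 drops to a single bond and C3-C7 rises to a double bond. The carbon C9 thus travels from one end of a chain of three carbons to the other, and the reacting atoms C9, C3, C7 and C5 form a ring of four atoms at the transition state.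

What makes a set of reactions one class with this case? The class is defined by the bonds that form, break and change their bond order (C9-C5 forms, C9-C3 breaks, and C3-C7 and C5-C7 change their bond order), by one reactant molecule and by the RGD1 data set, computed anew at B3LYP-D3(BJ)/def2-SVP; nothing else is shared by rule. The numbers of the class are counted over 55 of the reactions of this class from the RGD1 data set that we have computed anew, each with a path of our own that joins its two ends.

The geometry comes before the energies. How far from its two partners does the migrating carbon stand at the saddle points of the class? For the forming bond the collected saddle points give a median C9-C5 length of 1.96 Å at the transition states of the class, and for the breaking bond the upper end of the spread is marked by a 90th-percentile C9-C3 length of 2.33 Å. Carried over to the present case, the class card's estimate of 1.95 Å for C9-C5 at the transition state, made without this reaction, came out 0.33 Å too short. For the other bond, the class card's estimate of 1.94 Å for C9-C3 at the transition state, made without this reaction, came out 0.11 Å too short. The optimised saddle point of this reaction itself has lengths of 2.28 Å for C9-C5 and 2.05 Å for C9-C3 at the transition state. Set side by side, C9-C3 at the transition state, 2.05 Å, is shorter than C9-C5, 2.28 Å. As to its place along the path, this is a central transition state.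

How high does the barrier lie? A convention is needed at this point: unless something else is named, an energy here is an electronic energy at ωB97M-V/def2-TZVP on geometries from B3LYP-D3(BJ)/def2-SVP in the gas phase, and a barrier is counted from the minimum at the reactant end of the path. The anchor is a median barrier of the class of 66.0 kcal/mol in electronic energy above the minimum at the reactant end of the path. Toward the bottom of the distribution stands a 10th-percentile barrier of the class of 47.8 kcal/mol, and the energy balance of the class is described by a median reaction energy of the class of 6.2 kcal/mol in electronic energy. How did the card do for the present reaction? Here the class card's estimate of 65.7 kcal/mol for the barrier in electronic energy above the minimum at the reactant end of the path at ωB97M-V/def2-TZVP//B3LYP-D3(BJ)/def2-SVP in the gas phase, made without this reaction, came out 3.2 kcal/mol too low. How reliable is such a figure across the set from which it is drawn? The test in which the card is turned on its own entries yields a mean absolute error of 13.1 kcal/mol for the card's own estimate of the barrier in electronic energy (the median of the other members), each member left out in turn. In the same test, for 7% of the members the left-out estimate lies within two kcal/mol of the calculated barrier. What remains is the direct result for this migration of the ethyl group. Between its two end points the computed path has a reaction energy of 10.2 kcal/mol in electronic energy between the minima at the two ends of the path at ωB97M-V/def2-TZVP//B3LYP-D3(BJ)/def2-SVP in the gas phase. For the climb to the saddle point, the calculation finds a barrier of 68.9 kcal/mol in electronic energy above the minimum at the reactant end of the path at ωB97M-V/def2-TZVP//B3LYP-D3(BJ)/def2-SVP in the gas phase.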